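`C/[C:1]([CH3:8])=[CH:6]/[CH:5]=[N:4]/c1ccc(F)cc1`

Start with the bonds to be made and broken, H8-N4 and H8-C8, and read them off the drawing in front of you: `C/[C:1]([CH3:8])=[CH:6]/[CH:5]=[N:4]/c1ccc(F)cc1>>C[C:1](=[CH2:8])/[CH:6]=[CH:5]\[NH:4]c1ccc(F)cc1`. The step drawn here, read from left to right, is a [1,5] sigmatropic shift of hydrogen from a methyl group, cis to the imine carbon and facing the lone pair of nitrogen, to the nitrogen of a 1-azadiene, giving a dienamine.

What do you have on the left? An azadiene: one neutral molecule, an imine at N4 whose chain runs through C5 and C6 to C1. What do you have on the right? A dienamine: one neutral molecule as well, a secondary amine at N4 whose chain runs out to a methylene end at C8. Which bond is new on the product side? H8-N4 forms, and N4 bears a hydrogen. Which bond is gone? H8-C8 breaks, and C8, a methyl carbon on the left, keeps two hydrogens. What happens along the chain? C8-C1 rises to a double bond and C6-C5 rises to a double bond, while C1-C6 drops to a single bond and C5-N4 drops to a single bond. What sits at the reacting atoms? N4 carries a para-fluorophenyl ring, and C1 carries a second methyl group, drawn trans to C5 on the left. On the right, you see the new double bond C6-C5 drawn with C1 and N4 cis across it.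

The class is one in which one molecule becomes another; the level is B3LYP-D3(BJ)/def2-SVP in the gas phase, for geometries and harmonic frequencies too; both reaction energies are differences between the reactant and the product, each at its lowest located minimum, product side less reactant side; each species counts as an ideal gas at 1 atm, 298.15 K. A correction of +0.9 kcal/mol leads from this step's reaction energy of 3.4 kcal/mol in electronic energy to 4.3 kcal/mol in free energy. +0.2 kcal/mol is the entropy term by itself: with the count of molecules unchanged, translation carries over and rotation nearly so; the rest of the correction, +0.7 kcal/mol, is zero-point energy and thermal enthalpy. Across all classes, over 14,077 computed steps in which one molecule becomes another (none larger than 26 non-hydrogen atoms), the median of the corrections is 0.0 kcal/mol and four in five fall between -1.7 kcal/mol and +2.8 kcal/mol; without a class to go by, the estimate is the electronic reaction energy itself, give or take 2.8 kcal/mol. Narrowed to this class (71 counted steps) the median correction is +1.2 kcal/mol and four in five fall between +0.7 kcal/mol and +2.0 kcal/mol; this step's own correction lies inside that range. On a further step of the class the estimate of the reaction energy in free energy is its electronic reaction energy plus 1.2 kcal/mol, give or take 0.8 kcal/mol, that range's farthest reach from its median; both margins are on the correction between the two kinds of energy, neither on the level's own error. Worked on this step, the rule by the count of molecules keeps 3.4 kcal/mol; computed: 4.3 kcal/mol; 0.9 kcal/mol apart, inside the count's margin of 2.8 kcal/mol. By the class's median, 3.4 kcal/mol plus 1.2 kcal/mol, the estimate for this step is 4.6 kcal/mol: a gap of 0.3 kcal/mol to the computed 4.3 kcal/mol, inside the class's margin of 0.8 kcal/mol; of the two the class's rule lands nearer.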